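What happens to the bonds in the step `FC(F)[C:9]#[N+:8][S-:2].C[C:1](C)=[CH:6]c1ccoc1>>C[C:1]1(C)[S:2][N:8]=[C:9](C(F)F)[C@H:6]1c1ccoc1`, and how high is its barrier?

C9 carries the difluoromethyl group and is joined by a triple bond to N8, which bears a formal positive charge. N8 is bonded to S2, which bears a formal negative charge and has no other neighbour, so C9, N8 and S2 make an unbranched chain with the sulfur at its end. This partner is a nitrile sulfide.

In the other partner, C1 carries two methyl groups and no hydrogen, while C6 carries one hydrogen and a furan ring, attached through a ring carbon that has no bond to the ring oxygen. C1 and C6 are joined by a double bond, so this partner is an alkene with two different ends.

The chain offers S2 and C9 as its two ends, and the alkene offers C1 and C6. Two pairings are open, and the product as drawn has one of them: sulfur sits on the carbon with the two methyl groups, and C9 sits on the carbon with the furan ring.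

Two bonds form, C9-C6 and S2-C1, and none breaks. The bond between sulfur and nitrogen is present on both sides of the arrow. C9-N8 drops to a double bond, and C6-C1 drops to a single bond.

The product as drawn has a new five-membered ring with one sulfur, one nitrogen and three carbons. Read round the ring, the atoms are S2, N8, C9, C6 and C1, and then S2 again. C6 now bears four different groups, namely hydrogen, the furan ring, C1 and C9, and the drawing gives it one configuration. The furan ring itself is the same on both sides of the arrow.

No structure was relaxed in a solvent: each number there rests on single points at the gas-phase geometries and is set against the gas phase; energies are electronic, at B3LYP-D3(BJ)/def2-SVP, the barrier counted from the complex of the two partners; 0.5 kcal/mol or less counts as about the same. For this step the calculation finds a barrier of 13.3 kcal/mol in the gas phase. In acetonitrile the conductor-like model lowers the barrier by 0.3 kcal/mol and SMD raises it by 0.2 kcal/mol: both count as about the same as in the gas phase. In toluene the conductor-like model lowers the barrier by 0.2 kcal/mol and SMD raises it by 0.6 kcal/mol: the first counts as about the same as in the gas phase. Between the two solvents in the conductor-like model the barrier differs by 0.1 kcal/mol, which counts as about the same. The charges are IAO charges. The labelled atoms are C9, N8 and S2 of the nitrile sulfide and C1 and C6 of the alkene: C9-C6 and S2-C1 form, C9-N8 drops to a double bond and C6-C1 drops to a single bond. The labelled atoms bear about as much charge, whatever its sign, at the transition state as at the reactant end of the path. In every 100 steps computed alike whose labelled atoms bear about as much charge, signs aside, at the transition state, acetonitrile in the conductor-like model lowers the barrier in 46, raises it in 18 and leaves it about the same in 36: this step belongs to the 36 with about the same barrier; in SMD acetonitrile leaves this step's barrier about the same.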